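Which bonds have to be made in `C1CC1[N+:2](=[CH2:6])[O-:1].CN(C)C(=O)[C:8]#[N:3]>>CN(C)C(=O)[C:8]1=[N:3][CH2:6][N:2](C2CC2)[O:1]1`, and which lose order: C6-N3 and O1-C8 on the one side, C6-N2 and N3-C8 on the other?

The step drawn here, read from left to right, is a 1,3-dipolar cycloaddition of a nitrone to a nitrile.

Take the two molecules one at a time. What do you see in `C1CC1[N+:2](=[CH2:6])[O-:1]`? N2 stands between two of the reacting atoms: it is double-bonded to the methylene carbon C6 and single-bonded to O1. As drawn, N2 carries a formal positive charge and O1 a formal negative charge. The remaining substituent on N2 is a cyclopropyl group, a three-membered ring of carbons, and none of its bonds appears among those that change.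

Now the partner, `CN(C)C(=O)[C:8]#[N:3]`. C8 and N3 are joined by a triple bond, and N3 is the terminal atom of the chain, with no further substituent. C8 carries the carbonyl carbon of a dimethylamide group, whose nitrogen holds two methyl groups.

What must happen between these two molecules? The methylene end of the first one gains a bond to the terminal nitrogen of the second: C6-N3 forms. At the other end of the first molecule, the oxygen gains a bond to the carbon of the triple bond: O1-C8 forms. In the same step, C6-N2 drops to a single bond and N3-C8 drops to a double bond. Does anything break outright? No: every atom stays attached to its old neighbours. At the saddle point, the reacting atoms form a ring of five atoms.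

The product, `CN(C)C(=O)[C:8]1=[N:3][CH2:6][N:2](C2CC2)[O:1]1`, has a new five-membered ring of O1, C8, N3, C6 and N2. C8 bears the dimethylamide group, N2 bears the cyclopropyl group, and neither N2 nor O1 has a formal charge.

B3LYP-D3(BJ)/def2-SVP, gas phase, for energies, geometries and harmonic frequencies alike; in this class two molecules meet at the saddle point, and both barriers count from the separated molecules. Vibrations keep half a quantum each even at absolute zero: the zero-point energy; its change on the way to the saddle point goes into the barrier. A correction of +1.6 kcal/mol leads from 6.3 kcal/mol in electronic energy to 7.9 kcal/mol with zero-point energy. 49 reactions counted for the class: a median correction of +1.5 kcal/mol, four in five between +1.1 kcal/mol and +1.7 kcal/mol. What to try on a further reaction of the class: add 1.5 kcal/mol, allow a margin of 0.4 kcal/mol; at least four cases in five stayed inside that. Here: 7.8 kcal/mol by the sum, 7.9 kcal/mol by the calculation: 0.1 kcal/mol apart, inside the margin.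

How often such an estimate holds was counted on some computed cases of the class; for further cases it may hold less often.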